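`[CH2:8]=[N+:7]=[N-:6].C[C:1]#[C:3]C1OCCO1`

In both reactions one partner is the same molecule, `[CH2:8]=[N+:7]=[N-:6]`, and the other carries the same reacting unit: a carbon-carbon triple bond between C1 and C3, with a methyl group on C1. Two bonds form in the same step, C8-C3 and N6-C1, and the reacting atoms C8, N7, N6, C1 and C3 form a ring of five atoms at the transition state. In the drawn structures C3-C1 goes from a triple bond in the reactant to a double bond in the product, and C8-N7 goes from a double bond to a single bond. One group differs, and it sits on C3, an atom that gains a bond: the 1,3-dioxolan-2-yl group in `[CH2:8]=[N+:7]=[N-:6].C[C:1]#[C:3]C1OCCO1>>C[C:1]1=[C:3](C2OCCO2)[CH2:8][N:7]=[N:6]1`, the benzyl group in `[CH2:8]=[N+:7]=[N-:6].C[C:1]#[C:3]Cc1ccccc1>>C[C:1]1=[C:3](Cc2ccccc2)[CH2:8][N:7]=[N:6]1`. The atom bonded to C3 is a ring carbon carrying two oxygen atoms in the 1,3-dioxolan-2-yl member and a methylene carbon carrying a phenyl ring in the benzyl member.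

What does this one change do to the barrier? Does it reach C8-C3, the bond forming at the changed atom, or N6-C1 at the other end of the triple bond? In what follows, energies are given in electronic energy at ωB97M-V/def2-TZVP//B3LYP-D3(BJ)/def2-SVP in the gas phase and a barrier is counted from the complex of the two partners, unless something else is named. On that footing, from the benzyl member to the 1,3-dioxolan-2-yl member the barrier in electronic energy above the complex of the two partners at ωB97M-V/def2-TZVP//B3LYP-D3(BJ)/def2-SVP in the gas phase goes down by 2.9 kcal/mol, from 23.1 kcal/mol to 20.2 kcal/mol.

The group stands on C3. The bond to examine next is C8-C3, with N6-C1 beside it. The optimised structures show lengths of 2.24 Å for C8-C3 and 2.35 Å for N6-C1 at the transition state of the benzyl member, next to lengths of 2.23 Å for C8-C3 and 2.39 Å for N6-C1 at the transition state of the 1,3-dioxolan-2-yl member. For the progress of these bonds, bond orders are Wiberg bond orders in the IAO basis, at B3LYP-D3(BJ)/def2-SVP. Set beside each other, the two members are about the same in the C8-C3 distance, the share of its change in bond order that C8-C3 has made and the share of its change in bond order that N6-C1 has made, all at the transition state. N6-C1 closes at C1, the atom that carries the methyl group in both reactions. At this bond, N6-C1 at the transition state of the 1,3-dioxolan-2-yl member, 2.39 Å, is longer than that bond at the transition state of the benzyl member, 2.35 Å. As for the place of the saddle point on the path, the transition state is early in both members.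

Where does each step end? The ring closes to `CC1=C(C2OCCO2)CN=N1` in one reaction and to `CC1=C(Cc2ccccc2)CN=N1` in the other. For these two ends of the path, the reaction energy in electronic energy between the minima at the two ends of the path at ωB97M-V/def2-TZVP//B3LYP-D3(BJ)/def2-SVP in the gas phase for the benzyl member, -52.1 kcal/mol, is higher than that for the 1,3-dioxolan-2-yl member, -53.8 kcal/mol. The same two saddle points also come with a 21.1 kcal/mol barrier in electronic energy above the complex of the two partners at B3LYP-D3(BJ)/def2-SVP in the gas phase for the benzyl member. Beside it stands a 19.5 kcal/mol barrier in electronic energy above the complex of the two partners at B3LYP-D3(BJ)/def2-SVP in the gas phase for the 1,3-dioxolan-2-yl member.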